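Which bonds have to be made and broken in the step `C[N-:5][N+:2]#[C:1]C(F)(F)F.CCS(=O)(=O)[C:6]#[N:8]>>CCS(=O)(=O)[c:6]1[n:5](C)[n:2][c:1](C(F)(F)F)[n:8]1`, and what stands at the reacting atoms?

As drawn, from left to right, this step is a 1,3-dipolar cycloaddition of a nitrile imine to a nitrile.

C1-N8 and N5-C6 are the two bonds to make: neither exists on the left of the arrow, and both are ring bonds on the right. No atom leaves its partner. C1-N2, a triple bond in the nitrile imine, drops to a ring bond, and N8-C6, a triple bond in the nitrile, drops to a ring bond as well.

The left side holds two molecules. The nitrile imine `C[N-:5][N+:2]#[C:1]C(F)(F)F` is an open chain of C1, N2 and N5, with a formal positive charge on N2 and a formal negative charge on N5. The trifluoromethyl group stands on C1 and the methyl group on N5, while N2 carries no substituent. The nitrile `CCS(=O)(=O)[C:6]#[N:8]` is a cyano group whose carbon, C6, is bonded to the sulfur of an ethylsulfonyl group; N8 is its terminal atom.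

The right side holds one molecule, the triazole `CCS(=O)(=O)[c:6]1[n:5](C)[n:2][c:1](C(F)(F)F)[n:8]1`, with no formal charge. Its ring has five atoms, three nitrogens and two carbons, in the sequence C1, N2, N5, C6, N8. The methyl-bearing N5 is now bonded to the sulfonyl-bearing C6, and N8 sits between C6 and the trifluoromethyl-bearing C1.

Electronic energies in the gas phase are used throughout; by reaction energy is meant the difference between the separate, relaxed molecules of the two sides; both levels are run on one set of geometries, from B3LYP-D3(BJ)/def2-SVP.

For this step the calculation gives a reaction energy of -98.3 kcal/mol at B3LYP-D3(BJ)/def2-SVP and of -97.7 kcal/mol at ωB97M-V/def2-TZVP; the shift is +0.6 kcal/mol.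

Within the class, over 63 counted steps, shifts run from -3.8 kcal/mol to -0.7 kcal/mol in eight cases of ten, with a median of -1.9 kcal/mol; among those counted, this step lies over that span.

As to a further step of the class, its reaction energy at B3LYP-D3(BJ)/def2-SVP less 1.9 kcal/mol stands for the one at ωB97M-V/def2-TZVP, allowing 1.9 kcal/mol (how far the span above reaches from its median); what the margin covers is the shift's spread among the counted steps, not the error of either level.

Applied to this step, the rule turns -98.3 kcal/mol into -100.2 kcal/mol (less 1.9 kcal/mol); the value computed at ωB97M-V/def2-TZVP is -97.7 kcal/mol; 2.5 kcal/mol apart, outside the margin.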